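`Clc1ccc([C:9]#[N+:3][S-:5])cc1.C1CC1[C:8]#[CH:4]`

Start with what hangs on the reacting atoms. C9 carries a para-chlorophenyl group, a benzene ring with chlorine on the carbon opposite the point of attachment. C8 carries a cyclopropyl group. That group is a three-membered ring of carbon atoms, joined to the rest of the molecule through one ring carbon. C4 carries a single hydrogen. N3 and S5 carry no groups at all.

The first reactant, `Clc1ccc([C:9]#[N+:3][S-:5])cc1`, is a short chain running from the aryl-bearing carbon through nitrogen to sulfur. A triple bond joins the carbon to the nitrogen, a single bond joins the nitrogen to the sulfur, and the formal charges are plus on nitrogen and minus on sulfur. The second reactant, `C1CC1[C:8]#[CH:4]`, is a carbon-carbon triple bond with the cyclopropyl group at one end and hydrogen at the other.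

The two molecules join at both ends of the chain in this step. C9-C8 forms between the aryl-bearing carbon and the cyclopropyl-bearing carbon, and S5-C4 forms between the sulfur and the hydrogen-bearing carbon. C9-N3 and C8-C4, each drawn as a triple bond in its reactant, become bonds of the new ring.

The product, `Clc1ccc(-[c:9]2[n:3][s:5][cH:4][c:8]2C2CC2)cc1`, is an isothiazole, a five-membered ring holding one nitrogen and one sulfur, and it carries no formal charges as drawn. Going round the ring, the atoms run C9, N3, S5, C4, C8 and back to C9. The para-chlorophenyl group stays on C9, next to N3. The cyclopropyl group stays on C8, next to C9, and the hydrogen stays on C4, next to S5. The two groups therefore end up on neighbouring ring atoms, with the benzene ring and the cyclopropyl ring both intact as drawn.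

This reaction's class has a card, which rests on 59 reactions of our own computing; each is, as drawn, a 1,3-dipolar cycloaddition of a nitrile sulfide to an alkyne, and has a path that joins its two ends; all of them are computed here along the path that bonds the substituted carbon of the alkyne to the carbon end of the dipole, and vary in the group on the nitrile sulfide's carbon and in the group on the triple bond; of this reaction the same holds, and the card was counted without it. At ωB97M-V/def2-TZVP//B3LYP-D3(BJ)/def2-SVP in the gas phase, all energies are electronic; a barrier counts from the separated molecules. The card's barriers have a median of 6.8 kcal/mol, which is the card's estimate for this reaction; eight of ten lie between 5.0 kcal/mol and 13.3 kcal/mol. As an estimate for a member left out, the median of the others has a mean absolute error of 3.2 kcal/mol; for 37% of the members it lies within two kcal/mol. This reaction's calculated barrier is 11.9 kcal/mol. This barrier lies inside the span in which eight of ten of the card's barriers lie. The estimate is 5.1 kcal/mol too low; this miss is larger than the card's mean error, 3.2 kcal/mol. At the saddle point, for C9-C8 the card's middle eight tenths run from 2.31 Å to 2.45 Å; the median of all, 2.40 Å, is the estimate; the calculated length, 2.33 Å, lies 0.07 Å from it; for S5-C4 the card's middle eight tenths run from 2.55 Å to 2.75 Å; the median of all, 2.65 Å, is the estimate; the calculated length, 2.65 Å, lies 0.00 Å from it. S5-C4 is the longer of the two forming bonds in the card's estimate and in the calculation alike. As judged by how far its bonds have changed, the saddle point is early.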